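The reaction `C[N-:4][N+:3]#[C:1]C(F)(F)F.C[C@@H](C(F)(F)F)[CH:5]=[O:8]>>C[C@@H](C(F)(F)F)[C@@H:5]1[N:4](C)[N:3]=[C:1](C(F)(F)F)[O:8]1` has two new bonds to make, C1-O8 and N4-C5, and no pair of bonded atoms comes apart: C1-N3 drops to a double bond from a triple bond, and O8-C5 drops to a single bond from a double bond. As drawn, from left to right, this step is a 1,3-dipolar cycloaddition of a nitrile imine to a carbonyl group. In the nitrile imine, N4 carries a methyl group and the formal negative charge, N3 carries the formal positive charge, and C1 carries a trifluoromethyl group. The other reactant is an aldehyde: C5 holds the carbonyl oxygen O8, one hydrogen and a carbon substituent. That substituent carbon bears a methyl group, a trifluoromethyl group and a hydrogen, and it is a stereocentre with one configuration drawn. The product side holds one molecule with no formal charge, built around a ring of five atoms, which runs O8, C1, N3, N4, C5 and back to O8. The nitrile imine supplies three of these ring atoms and the aldehyde supplies two. In the product, C1 is bonded to O8, to N3 and to the trifluoromethyl group. N4 is bonded to N3, to C5 and to the methyl group. C5 is bonded to O8, to N4, to its hydrogen and to the carbon substituent, and it is a new stereocentre, drawn with one configuration. Each reaction energy is taken between the separate, relaxed molecules of the two sides; the energies are electronic, in the gas phase; both levels are run on one set of geometries, from B3LYP-D3(BJ)/def2-SVP. This step's reaction energy reads -57.3 kcal/mol at M06-2X/def2-TZVP and -59.1 kcal/mol at ωB97M-V/def2-TZVP, a shift of -1.8 kcal/mol. Within the class, over 67 counted steps, the median shift is -2.0 kcal/mol and eight of ten fall between -2.9 kcal/mol and -1.3 kcal/mol; this step, one of those counted, lies inside that span. With a further step of this class in hand, the estimate of the reaction energy at ωB97M-V/def2-TZVP is the value at M06-2X/def2-TZVP less 2.0 kcal/mol; 0.9 kcal/mol is the margin, that span's farthest reach from its median; the margin tells how well the one level can stand in for the other in this class, not how accurate either is. On this step: -57.3 kcal/mol less 2.0 kcal/mol gives -59.3 kcal/mol, against -59.1 kcal/mol at ωB97M-V/def2-TZVP, a gap of 0.2 kcal/mol, inside the margin.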